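`C/[N:3]=[N+:4](\C)[N-:8]c1ccc(F)cc1.C[C:7]#[CH:9]`

The bonds to be made and broken, the new N3-C7 and N8-C9 among them, can be read off the reaction as drawn: `C/[N:3]=[N+:4](\C)[N-:8]c1ccc(F)cc1.C[C:7]#[CH:9]>>C[N:3]1[N:4](C)[N:8](c2ccc(F)cc2)[CH:9]=[C:7]1C`. As drawn, from left to right, this step is a 1,3-dipolar cycloaddition of an azimine to an alkyne.

On the left stand two molecules. One of them, `C/[N:3]=[N+:4](\C)[N-:8]c1ccc(F)cc1`, is an open chain of three nitrogens, N3, N4 and N8. N3 carries a methyl group and is double-bonded to N4. N4 has a methyl group of its own and the formal positive charge. N8, at the other end of the chain, has the formal negative charge and a para-fluorophenyl ring. The other molecule, `[CH:9]#[C:7]C`, is propyne, a terminal alkyne: C7 carries the methyl group, C9 the hydrogen, and C7-C9 is the triple bond.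

On the right stands one molecule, `C[C:7]1=[CH:9][N:8](c2ccc(F)cc2)[N:4](C)[N:3]1C`, a neutral ring of five atoms: N3, N4, N8, C9 and C7. Two bonds form, and each joins an end of the nitrogen chain to a carbon of the alkyne. N3-C7 is the new bond at the carbon with the methyl group. N8-C9 is the new bond at the carbon with the hydrogen. No bond breaks outright. N3-N4 drops to a single bond. C7-C9 is drawn as a double bond in the product, the one multiple bond of the ring. The formal charges on N4 and N8 are gone from the product.

The geometries, the harmonic frequencies and the energies all come from one level, B3LYP-D3(BJ)/def2-SVP in the gas phase; throughout this class two molecules become one; both reaction energies are taken between the separate, relaxed molecules of the two sides, the reactant side's energy being taken off the product side's. The electronic reaction energy of this step, -54.3 kcal/mol, becomes -50.2 kcal/mol with zero-point energy: the correction amounts to +4.1 kcal/mol. Every vibration keeps some energy even at absolute zero, its zero-point energy; two molecules end as one, so free motion has turned into further vibrations, and the product side holds more zero-point energy. Whatever the class, over 22,029 computed steps in which two molecules become one, the largest with 28 non-hydrogen atoms, the median correction is +4.5 kcal/mol, four in five from +3.4 kcal/mol to +5.6 kcal/mol; for a similar step of a class not counted here: add 4.5 kcal/mol to its electronic reaction energy; margin 1.1 kcal/mol. That count is mostly of cycloadditions, though, and a whole class of any kind can lie outside its margin. Counting this class alone, 413 steps give a median correction of +4.1 kcal/mol, four in five between +3.6 kcal/mol and +4.5 kcal/mol; this step's own correction lies inside that range. On a further step of the class the estimate of the reaction energy with zero-point energy is its electronic reaction energy plus 4.1 kcal/mol, give or take 0.5 kcal/mol, that range's farthest reach from its median; the two margins come from how far the corrections scatter; the error of the level itself is in neither. For this step the count of molecules alone leads to -49.8 kcal/mol, the calculation to -50.2 kcal/mol: a gap of 0.4 kcal/mol, inside the count's margin of 1.1 kcal/mol. With the class's median, -54.3 kcal/mol plus 4.1 kcal/mol, the estimate for this step, -50.2 kcal/mol, meets the computed value to the tenth; on this step the class's rule is the closer of the two.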